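In `[CH:7]#[N+:1][CH2-:3].C/[CH:4]=[CH:9]\C(F)(F)F>>C[C@H:4]1[CH:7]=[N:1][CH2:3][C@H:9]1C(F)(F)F`, a methyl group sits on C4 and a trifluoromethyl group on C9, the two carbons of the double bond, while C7 bears one hydrogen and C3 bears two. N1 stands between C7 and C3 and carries the formal positive charge, and C3 carries the formal negative one. As drawn, from left to right, this step is a 1,3-dipolar cycloaddition of a nitrile ylide to an alkene. Partner A is `[CH:7]#[N+:1][CH2-:3]`, which bears N1, C3 and C7, and partner B is `C/[CH:4]=[CH:9]\C(F)(F)F`, which bears C4 and C9.

Two bonds form, C7-C4 and C3-C9. C4-C9 drops to a single bond, and N1-C7 drops from a triple to a double bond. The drawn product is a five-membered ring with no formal charge on any atom, and its methyl and trifluoromethyl groups stand on neighbouring ring carbons. The two ends of partner A thus meet different carbons: C7 meets the carbon with the methyl group, and C3 meets the carbon with the trifluoromethyl group. N1-C3 is drawn single on both sides, so the drawing alone leaves its fate open.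

Several questions follow from these structures. Do the two new bonds grow at one pace, or does one run ahead? Where between reactant and product does the saddle point lie? Which partner gives up electrons to the other? What does it cost to bend each partner into shape, and how high is the barrier?

The optimised saddle point has 2.35 Å for C7-C4 and 2.56 Å for C3-C9 at the transition state. To judge how far these bonds have come, a measure of bonding is needed: by bond order is meant the Wiberg bond order in the IAO basis, by charge the IAO charge, at B3LYP-D3(BJ)/def2-SVP. C7-C4 stands at 25% of its change in bond order at the transition state, and C3-C9 stands at 20% of its change in bond order. The calculation assigns this structure a synchronicity of 0.89 at the transition state. The saddle point is early, and on average the two forming bonds stand at 23% of their change in bond order at the transition state. Two of the bonds already present in the reactants appear in the same structure as C4-C9 with a bond order of 1.63 and N1-C3 with a bond order of 1.49. Along the path the bonds change in one stage.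

Now the direction of electron flow. Partner A has given up 0.14 e of charge at the transition state, and partner B has taken up 0.14 e of charge at the transition state. On the orbital side, the gap from the HOMO of partner A to the LUMO of partner B at B3LYP-D3(BJ)/def2-SVP, 5.1 eV, is smaller than the gap from the HOMO of partner B to the LUMO of partner A at B3LYP-D3(BJ)/def2-SVP, 7.3 eV.

The next question concerns the price of reaching this geometry. What follows is free energy (low modes after Grimme, 1 atm) at M06-2X/def2-TZVP on geometries from B3LYP-D3(BJ)/def2-SVP in the gas phase, with each barrier counted from the separated molecules, wherever nothing else is named. For the bending of the two partners, the electronic distortion energy of partner B at B3LYP-D3(BJ)/def2-SVP in the gas phase, 5.2 kcal/mol, is smaller than that of partner A, 9.2 kcal/mol. Once bent, the partners meet with an electronic interaction energy of -13.8 kcal/mol between the two distorted partners at the transition state at B3LYP-D3(BJ)/def2-SVP in the gas phase.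

The height of the step comes out as a barrier of 17.9 kcal/mol at M06-2X/def2-TZVP//B3LYP-D3(BJ)/def2-SVP in the gas phase, in free energy (low modes after Grimme, 1 atm), above the separated molecules. Its end point is given by a reaction energy of -54.4 kcal/mol at M06-2X/def2-TZVP//B3LYP-D3(BJ)/def2-SVP in the gas phase, in free energy (low modes after Grimme, 1 atm), between the separate, relaxed molecules of the two sides.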